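The hydrogen member is `[CH2:7]=[CH:8][CH:4]=[CH2:5].C[N:3]=[O:6]>>C[N:3]1[CH2:7][CH:8]=[CH:4][CH2:5][O:6]1`, and the acetoxy member is `CC(=O)O/[CH:5]=[CH:4]/[CH:8]=[CH2:7].C[N:3]=[O:6]>>CC(=O)O[C@H:5]1[CH:4]=[CH:8][CH2:7][N:3](C)[O:6]1`.

The two reactions shown share their class: either one, taken from left to right as drawn, is a hetero-Diels-Alder reaction of a diene with a heterodienophile.

One hydrogen on C5 in the hydrogen member is replaced by an acetoxy group in the acetoxy member, and that is the single change between the two reactions. The left-hand side of each holds two molecules: a diene whose carbon chain runs C7, C8, C4, C5, with double bonds at C7-C8 and C4-C5, and the heterodienophile, with a methyl group on N3 and a double bond at N3-O6. The right-hand side of each holds one molecule, a six-membered ring running N3, C7, C8, C4, C5, O6 and back to N3. In both members two bonds form, C7-N3 and C5-O6, and no bond breaks as drawn. What is gone is the double bond at C7-C8, at C4-C5 and at N3-O6: each drops to a single bond. C8-C4 rises to a double bond. In the hydrogen member, C5 is a methylene end on the left-hand side and a ring methylene bonded to O6 on the right-hand side. In the acetoxy member, the group is bonded through an oxygen to C5 on both sides. It therefore sits on an atom whose bonds change, and on the right-hand side C5 carries both the ring oxygen O6 and the acetoxy oxygen.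

A reaction energy is, for both members, the difference between the separate, relaxed molecules of the two sides, left-hand side subtracted from right-hand side; structures are not part of the comparison: reactants and products are those optimised at B3LYP-D3(BJ)/def2-SVP for both levels; the four reaction energies are electronic energies, computed for the gas phase; reaction energies are ranked with their signs, the more negative being the lower, and not ranked at 1.0 kcal/mol or less apart.

The reaction energies at M06-2X/def2-TZVP are -36.9 kcal/mol (the hydrogen member) and -39.6 kcal/mol (the acetoxy member): the acetoxy member is lower in reaction energy by 2.7 kcal/mol.

At ωB97M-V/def2-TZVP, -35.2 kcal/mol is computed as the reaction energy of the hydrogen member, -39.2 kcal/mol as that of the acetoxy member: the acetoxy member is lower in reaction energy by 4.0 kcal/mol.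

On paper, the acetoxy member's reaction forwards and the hydrogen member's backwards add up to an exchange, whose energy is the acetoxy member's reaction energy less the hydrogen member's.

Putting ωB97M-V/def2-TZVP in place of M06-2X/def2-TZVP shifts the hydrogen member's reaction energy by +1.7 kcal/mol and the acetoxy member's by +0.4 kcal/mol; the difference between the two changes by 1.3 kcal/mol, from -2.7 kcal/mol to -4.0 kcal/mol.

The count for this class covers 527 pairs built from 530 reactions: 0.2 kcal/mol is the median size of a difference's change, 0.7 kcal/mol that of a reaction energy's shift; in eight pairs out of ten the change is 0.5 kcal/mol or less; for the 373 pairs that can be ranked at M06-2X/def2-TZVP, the ranking at ωB97M-V/def2-TZVP is the same in 354, reversed in none and too close to call in 19; this pair is part of that count.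

Looking ahead to the next pair of this class, carry the difference at M06-2X/def2-TZVP over unchanged; eight times out of ten the difference at ωB97M-V/def2-TZVP lies within 0.5 kcal/mol of that; in 354 of the 373 ranked pairs the lower member stays the same; single reaction energies are shifted at least twice as much, 0.7 kcal/mol against 0.2 kcal/mol in the median; the accuracy of either level is not what these counts test.

For this pair the rule is off by 1.3 kcal/mol, a miss outside the 0.5 kcal/mol that covers eight pairs in ten; and the acetoxy member keeps the lower reaction energy from M06-2X/def2-TZVP to ωB97M-V/def2-TZVP.

How often such an estimate holds was counted on some computed cases of the class; for further cases it may hold less often.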